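`[CH:9]#[N+:3][S-:1].N#CC[N:5]=[CH2:7]`

Swap one group, class: the hydrogen on C9 of `C#[N+][S-]` becomes a methyl group in `CC#[N+][S-]`, and the partner `C=NCC#N` stays as it is. Write out the hydrogen member: `[CH:9]#[N+:3][S-:1].N#CC[N:5]=[CH2:7]>>N#CC[N:5]1[CH:9]=[N:3][S:1][CH2:7]1`. What happens at C9? C9-N5 forms, and S1-C7 forms in the same step. The product `N#CC[N:5]1[CH:9]=[N:3][S:1][CH2:7]1` is a five-membered ring. The varied group sits directly on C9, an atom that gains a bond.

What does that methyl group do to the barrier? And which of the two new bonds shows a change at the transition state, C9-N5 at the group's own atom, or S1-C7?

You need the ground rules for the numbers first: barriers are counted from the separated molecules; unless something else is named they are given in electronic energy, in the gas phase, at ωB97M-V/def2-TZVP//B3LYP-D3(BJ)/def2-SVP. In the calculation, from the hydrogen member to the methyl member the barrier in electronic energy above the separated molecules at ωB97M-V/def2-TZVP//B3LYP-D3(BJ)/def2-SVP in the gas phase goes down by 1.6 kcal/mol, from 2.3 kcal/mol to 0.7 kcal/mol. Set beside that, the barrier in electronic energy above the separated molecules at B3LYP-D3(BJ)/def2-SVP in the gas phase for the methyl member, -3.5 kcal/mol, is lower than that for the hydrogen member, -1.7 kcal/mol.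

Now go to the two transition states. One word on terms: by bond order is meant the Wiberg bond order in the IAO basis, at B3LYP-D3(BJ)/def2-SVP. Begin at C9, where the group stands. The optimised structures have 2.11 Å for C9-N5 and 2.78 Å for S1-C7 at the transition state of the hydrogen member, and 2.09 Å for C9-N5 and 2.65 Å for S1-C7 at the transition state of the methyl member. Put them side by side, and the two members are about the same in the C9-N5 distance, the mean share of their change in bond order that the two forming bonds have made and the synchronicity, all at the transition state. Turn then to S1-C7, the other new bond. S1-C7 at the transition state of the methyl member, 2.65 Å, is shorter than that bond at the transition state of the hydrogen member, 2.78 Å.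

Which bond is further along in each member? At the transition state of the hydrogen member, C9-N5 and S1-C7 are about equally far along, and at the transition state of the methyl member, S1-C7 and C9-N5 are about equally far along. Where on the path do these saddle points stand? The transition state is early in both members. Where does the step end? Computed for the finished ring, the reaction energy in electronic energy between the separate, relaxed molecules of the two sides at ωB97M-V/def2-TZVP//B3LYP-D3(BJ)/def2-SVP in the gas phase for the methyl member, -48.8 kcal/mol, is higher than that for the hydrogen member, -51.0 kcal/mol.

And the S1-C7 distance at the transition state: does it go along with the barrier in this pair?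

In this pair the lower barrier in electronic energy above the separated molecules at ωB97M-V/def2-TZVP//B3LYP-D3(BJ)/def2-SVP in the gas phase goes with the shorter S1-C7 distance at the transition state.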